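The reactant `N/[N:6]=[N:8]\[CH2:5][CH:4](O)[OH:3]` carries two hydroxyl groups on C4, and one of them, through O3, holds the hydrogen H3. C4 is joined to the methylene carbon C5, which is bonded to N8. N8 is drawn with a double bond to N6, and N6 bears an amino group. Counted round, H3, O3, C4, C5, N8 and N6 make a ring of six atoms once H3 reaches N6. The products are `[O:3]=[CH:4]O` and `[CH2:5]=[N:8][NH:6]N`. To get there, O3-H3 breaks, N6-H3 forms and C4-C5 breaks. In the drawn structures C4-O3 rises to a double bond, C5-N8 rises to a double bond and N6-N8 drops to a single bond.

From the structures alone, the forecaster reasoned that several features should help the fragmentation. It reasoned that the second hydroxyl group on C4 would support the emerging carbonyl group. The hydrogen on oxygen was expected to be handed over easily to nitrogen, and the nitrogen-nitrogen double bond was expected to cost little to rearrange. Against this the forecaster held that a carbon-carbon single bond would still have to be cut within a cyclic arrangement, and it guessed its barrier on that balance. On the sequence, the forecaster expected the proton motion to open the event, with the oxygen-hydrogen bond stretched while the new bond to nitrogen would still be incomplete. The forecaster pictured a saddle point roughly midway, and it thought that the whole change would run as one continuous event.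

Two conventions are needed to follow the path. For the energies, the level is B3LYP-D3(BJ)/def2-SVP in the gas phase and the energies are given in electronic energy, unless something else is named; a barrier is counted from the minimum at the reactant end of the path. For the bonds, by bond order is meant the Wiberg bond order in the IAO basis.

The place to look at in the middle of the bond-changing stretch is the pair C4 and C5, set against the position of H3 between O3 and N6. The calculation gives a point there: 50% into the stretch of the path in which the bonds change, the electronic energy at B3LYP-D3(BJ)/def2-SVP in the gas phase stands at 38.6 kcal/mol above the minimum at the reactant end of the path; N6-H3 is 1.69 Å long (bond order 0.13), O3-H3 is 1.00 Å long (0.72), C4-C5 is 2.18 Å long (0.48). On the sequence of the carbon-carbon cleavage and the hydrogen transfer, along the path C4-C5 changes before O3-H3. The forecaster's guess that the proton motion would open the event therefore does not hold. For the two bonds to H3 themselves, the blind forecast that O3-H3 would change before N6-H3 along the path stays open: the calculation does not settle it.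

Where on this stretch does the energy reach its top? According to the calculation, the transition state lies at 64% of the stretch of the path in which the bonds change. On the position of the saddle point, the blind forecast that the transition state would be central holds: judged by how far the bond changes have come, the transition state is central. The climb along this path comes out as a barrier of 40.3 kcal/mol in electronic energy above the minimum at the reactant end of the path at B3LYP-D3(BJ)/def2-SVP in the gas phase. On the same geometries the calculation also gives a barrier of 48.6 kcal/mol in electronic energy above the minimum at the reactant end of the path at ωB97M-V/def2-TZVP//B3LYP-D3(BJ)/def2-SVP in the gas phase. As to the height, the blind forecast of 32.0 kcal/mol for the barrier in electronic energy above the minimum at the reactant end of the path at B3LYP-D3(BJ)/def2-SVP in the gas phase came out 8.3 kcal/mol too low.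

Beyond the top, what remains to be seen is where H3 ends up and what is left between the two carbon atoms. Close to the product end, 98% into the stretch of the path in which the bonds change, the electronic energy at B3LYP-D3(BJ)/def2-SVP in the gas phase stands at 17.2 kcal/mol above the minimum at the reactant end of the path; N6-H3 is 1.05 Å long (bond order 0.79), O3-H3 is 1.68 Å long (0.09), C4-C5 is 2.55 Å long (0.04). As to the shape of the whole path, the blind forecast that the path would run in one stage holds: along the path the bonds change in one stage.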